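The forecaster thought at once of what the ring would have to give up. Here is the drawing: `S(c1n(CCNC(=O)C)[c:2]2[cH:1][c:3](OC)ccc2n1)C.[CH3:4]>>O([C:3]1[C@@H:1]([C:2]2C(N=C(SC)N2CCNC(C)=O)=CC=1)[CH3:4])C`.

As drawn, the step is an addition of a small carbon radical to a ring carbon of a six-membered aromatic ring.

Reading it as any chemist would, C4 is the methyl radical's carbon and C1 is a CH of the six-membered ring. On one side of C1 lies C2, a ring-fusion carbon that carries a nitrogen of the five-membered ring. On the other side lies C3, which carries the methoxy group. The sulfur substituent and the amide side chain both belong to the five-membered ring. One bond forms, C1-C4, and in the product C1 carries both its hydrogen and the methyl group.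

The forecaster reasoned that the new bond would more than repay the lost aromatic character. It reasoned that a small, reactive radical should add readily. Plain benzene was the forecaster's yardstick for the barrier. The forecaster argued that the fused ring and the nearby nitrogen lone pair should stabilise the unpaired electron, and that the adduct should be better off than the benzene adduct. Long-range attraction from so large a substrate should also help at the saddle point. The forecaster concluded that the barrier should lie a little below the benzene value. It pictured an early transition state, so the forming bond should stay long and the ring should only begin to pucker at C1.

Now for the calculation. The measure is gas-phase electronic energy, from the separate molecules.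

OrbMol v2 (a neural network potential) produced both geometries and energies.

For the methyl radical meeting C1, the computation finds a 6.3 kcal/mol barrier. The path began from a single starting conformer.

The blind forecast of 7.5 kcal/mol for the barrier turned out 1.2 kcal/mol too high.

The energy of the whole step comes as a reaction energy of -24.2 kcal/mol between the separate, relaxed molecules of the two sides.

Now the ring bonds on either side of the attacked carbon. The computed structures have a C2-C1 length of 1.38 Å at the path's start and C3-C1 at 1.39 Å at the path's reactant end. Next come C2-C1 at 1.40 Å at the saddle and C3-C1 at 1.41 Å at the saddle point. Then come C2-C1 at 1.49 Å at the end of the path and C3-C1 at 1.51 Å at the end of the path.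

That leaves the new bond itself, with C1-C4 of length 1.54 Å at the end of the path and C1-C4 at 2.23 Å in the transition structure.

The guess of 2.30 Å for C1-C4 ended up 0.07 Å too long. The potential mimics ωB97M-V in def2-TZVPD. To match DFT on similar steps, the energy of the separated reactants was raised by four tenths of a kcal/mol.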